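What can be read off the drawing, before any energy is asked for? In `Clc1cccc(-[n:1]2[n:9][cH:7][n:6][n:3]2)c1` a 3-chlorophenyl ring sits on N1, and in `FC(F)n1ncnn1` a difluoromethyl group sits on the same atom. The rest of the ring is identical in the two molecules. The step for the 3-chlorophenyl member is drawn as `Clc1cccc(-[n:1]2[n:9][cH:7][n:6][n:3]2)c1>>Clc1cccc([N-:1][N+:9]#[CH:7])c1.[N:6]#[N:3]`. C7-N6 breaks and N1-N3 breaks, and N3 and N6 leave as dinitrogen. The one change therefore stands on an atom that loses a bond, and this is all the drawing can tell.

What might a chemist infer from the structures alone? The forecaster pictured negative charge gathering on N1 at the transition state. It reasoned that the aryl ring would spread that charge by conjugation, and that the meta chlorine would help with an inductive pull. It judged the conjugation in the closed ring to be the weaker effect. The forecaster expected the difluoromethyl group to stabilize the charge inductively but to leave it undelocalized. It argued that this group would also hold the closed ring down in energy. The forecaster expected the 3-chlorophenyl member to have the lower barrier, and it guessed a size for the gap.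

The setting, unless another is named: electronic energy, ωB97M-V/def2-TZVP//B3LYP-D3(BJ)/def2-SVP, the gas phase, with a barrier measured from the reactant at its lowest located minimum. The order of the two barriers: the blind forecast that the 3-chlorophenyl member would have the lower barrier does not hold: the barrier in electronic energy above the reactant at its lowest located minimum at ωB97M-V/def2-TZVP//B3LYP-D3(BJ)/def2-SVP in the gas phase for the difluoromethyl member, 43.4 kcal/mol, is lower than that for the 3-chlorophenyl member, 47.4 kcal/mol. The blind forecast of 3.0 kcal/mol for the gap by which the 3-chlorophenyl member would lie below the other, both barriers taken in electronic energy above the reactant at its lowest located minimum at ωB97M-V/def2-TZVP//B3LYP-D3(BJ)/def2-SVP in the gas phase, came out 7.0 kcal/mol too large. What, then, is the actual separation? The barrier in electronic energy above the reactant at its lowest located minimum at ωB97M-V/def2-TZVP//B3LYP-D3(BJ)/def2-SVP in the gas phase of the 3-chlorophenyl member lies 4.0 kcal/mol above that of the difluoromethyl member.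

What has to be known about the saddle points? The group stands on N1, and N1-N3 is the breaking bond that ends on that atom. N1-N3 at the transition state of the 3-chlorophenyl member, 2.29 Å, is longer than that bond at the transition state of the difluoromethyl member, 2.25 Å. C7 is joined to N9, and N9 to N1, so the other breaking bond lies one atom further off. To judge that bond and the progress of both, a measure is needed: bond orders are Wiberg bond orders in the IAO basis, at B3LYP-D3(BJ)/def2-SVP. The two members are about the same in the C7-N6 distance, the mean share of their change in bond order that the two breaking bonds have made and the synchronicity, all at the transition state.

Where on the path do these saddle points sit? The transition state is late in both members. And where does the step end? The reaction energy in electronic energy between the separate, relaxed molecules of the two sides at ωB97M-V/def2-TZVP//B3LYP-D3(BJ)/def2-SVP in the gas phase for the difluoromethyl member, 16.3 kcal/mol, is lower than that for the 3-chlorophenyl member, 21.2 kcal/mol.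

One doubt remains: how do the two barriers stand at the level used for the geometries? The barrier in electronic energy above the reactant at its lowest located minimum at B3LYP-D3(BJ)/def2-SVP in the gas phase for the 3-chlorophenyl member, 39.8 kcal/mol, is higher than that for the difluoromethyl member, 37.8 kcal/mol.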